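`CC(=O)[C:7]#[N+:5][O-:9].CCS(=O)(=O)[C:4]#[N:1]`

Start with what hangs on the reacting atoms: an acetyl group is joined through its carbonyl carbon to C7 of one partner, and an ethylsulfonyl group is joined through sulfur to C4 of the other. The reaction as drawn is `CC(=O)[C:7]#[N+:5][O-:9].CCS(=O)(=O)[C:4]#[N:1]>>CCS(=O)(=O)[c:4]1[o:9][n:5][c:7](C(C)=O)[n:1]1`. The step drawn here, read from left to right, is a 1,3-dipolar cycloaddition of a nitrile oxide to a nitrile.

The nitrile oxide is `CC(=O)[C:7]#[N+:5][O-:9]`: C7 is triple-bonded to N5, N5 carries a formal positive charge, and O9 on N5 carries a formal negative charge. The nitrile is `CCS(=O)(=O)[C:4]#[N:1]`, with C4 triple-bonded to N1; its sulfur holds two oxygens and an ethyl group. The product, `CCS(=O)(=O)[c:4]1[n:1][c:7](C(C)=O)[n:5][o:9]1`, is one molecule built on a five-membered ring of two carbons, two nitrogens and one oxygen. Two bonds are new on that side: C7-N1 forms between the nitrile oxide carbon and the nitrile nitrogen, and O9-C4 forms between the oxide oxygen and the nitrile carbon. As drawn, no atom leaves its partner. C7-N5 drops to a double bond, N1-C4 drops to a double bond, and the formal charges on N5 and O9 are gone. In the ring, N1 stands between C7 and C4, and N5 stands between C7 and O9.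

Both levels are run on one set of geometries, from B3LYP-D3(BJ)/def2-SVP; reaction energies are differences between the separate, relaxed molecules of the two sides; all energies are electronic energies in the gas phase. From B3LYP/def2-SVP to B3LYP-D3(BJ)/def2-SVP this step's reaction energy goes from -51.4 kcal/mol to -56.6 kcal/mol, a shift of -5.2 kcal/mol. In this class, with 66 steps counted, the median shift is -4.4 kcal/mol and eight of ten fall between -5.0 kcal/mol and -3.7 kcal/mol; among those counted, this step lies under that span. For a further step of this class, the reaction energy at B3LYP-D3(BJ)/def2-SVP is estimated as the one at B3LYP/def2-SVP less 4.4 kcal/mol; the margin is 0.7 kcal/mol (how far the span above reaches from its median); what the margin covers is the shift's spread among the counted steps, not the error of either level. Worked on this step, -51.4 kcal/mol less 4.4 kcal/mol makes -55.8 kcal/mol; the calculation at B3LYP-D3(BJ)/def2-SVP has -56.6 kcal/mol; 0.8 kcal/mol apart, outside the margin.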